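Notes to self on the ketene plus ethyl vinyl ether ring closure, `O=[C:9]=[CH2:4].CCO[CH:7]=[CH2:6]>>CCO[C@@H:7]1[C:9](=O)[CH2:4][CH2:6]1`.

Start with what sits where. In `O=[C:9]=[CH2:4]` the carbon C9 carries the oxygen of the carbonyl and is doubly bonded to the methylene carbon C4. In `CCO[CH:7]=[CH2:6]` the carbon C7 bears the ethoxy group and C6 is the plain methylene end. The product `CCO[C@@H:7]1[C:9](=O)[CH2:4][CH2:6]1` is a four-membered ring ketone with the ethoxy carbon directly next to the carbonyl carbon. To get there, C4-C6 forms and C9-C7 forms. C4-C9 drops to a single bond, and C7-C6 drops to a single bond as well.

What one would expect from the drawing alone, as a forecaster put it. The forecaster reasoned that the ethoxy group should support positive character at C7. It reasoned that attack of C6 on C4 would push negative charge onto the ketene oxygen and carbonyl carbon. So the forecaster expected C4-C6 to change before C9-C7, with C7 closing onto C9 afterwards. From that the forecaster pictured a path in two stages behind one transition state. On the height, the forecaster argued that the ketene end carbon should be a poorer target than the middle carbon, and that the ethoxy group would still keep the climb moderate. For the position the forecaster guessed a central transition state.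

Now the conventions, to be fixed once: barriers are counted from the complex of the two partners; unless something else is named they are given in electronic energy, in the gas phase, at B3LYP-D3(BJ)/def2-SVP. Also, by bond order is meant the Wiberg bond order in the IAO basis.

Walk the path from the reactant end, watching the two carbon-carbon gaps. At the start of the bond changes the thing to check is where the four carbons stand: 3% into the stretch of the path in which the bonds change, the electronic energy at B3LYP-D3(BJ)/def2-SVP in the gas phase stands at 13.2 kcal/mol above the complex of the two partners; C4-C6 is 2.75 Å long (bond order 0.02), C9-C7 is 2.35 Å long (0.09).

Next question: where is the top, and how high is it? The transition state lies at 50% of the stretch of the path in which the bonds change. On that location, the blind forecast that the transition state would be central holds: judged by how far the bond changes have come, the transition state is central. The climb comes out as a barrier of 37.1 kcal/mol in electronic energy above the complex of the two partners at B3LYP-D3(BJ)/def2-SVP in the gas phase. The single point on the same geometry has a barrier of 40.9 kcal/mol in electronic energy above the complex of the two partners at ωB97M-V/def2-TZVP//B3LYP-D3(BJ)/def2-SVP in the gas phase. As for the height, the blind forecast of 22.0 kcal/mol for the barrier in electronic energy above the complex of the two partners at B3LYP-D3(BJ)/def2-SVP in the gas phase was 15.1 kcal/mol too low.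

Which of the two new bonds carries the change at the top? C9-C7 is further along than C4-C6 at the transition state. The midpoints of the two bonds say where each one stands on the path: C9-C7 reaches half of its change at 42% of the stretch of the path in which the bonds change, and C4-C6 reaches half of its change at 57% of that stretch. The blind forecast that C4-C6 would change before C9-C7 along the path does not hold: along the path C4-C6 lags behind C9-C7.

Past the top, look again at the same two gaps, and at what remains of the energy: 76% into the stretch of the path in which the bonds change, the electronic energy at B3LYP-D3(BJ)/def2-SVP in the gas phase stands at 24.6 kcal/mol above the complex of the two partners; C4-C6 is 2.15 Å long (bond order 0.77), C9-C7 is 1.56 Å long (0.87).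

Last thing to note is the shape of the whole path: the blind forecast that the path would run in two stages does not hold: the path has a single stage.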